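`CC[C:8](=[O:7])/[CH:3]=[C:5](/C)[O:9][C:1](=O)c1ccc(Cl)cc1>>CC/[C:8]([O:7][C:1](=O)c1ccc(Cl)cc1)=[CH:3]/[C:5](C)=[O:9]`

`CC[C:8](=[O:7])/[CH:3]=[C:5](/C)[O:9][C:1](=O)C(F)F>>CC/[C:8]([O:7][C:1](=O)C(F)F)=[CH:3]/[C:5](C)=[O:9]`

Read from left to right, both reactions drawn here are of one class: each is a 1,5-shift of an acyl group between the two oxygens of an enol ester of a 1,3-dicarbonyl compound.

A single change separates the two reactions: the group on C1 is a 4-chlorophenyl ring in the 4-chlorophenyl member and a difluoromethyl group in the difluoromethyl member. In the 4-chlorophenyl member, a benzene ring is bonded to C1 through one ring carbon, and chlorine stands on the ring carbon para to that one. In the difluoromethyl member, one carbon is bonded to C1, and it bears two fluorines and one hydrogen. Every other atom is common to both reactants. An ethyl group sits on C8, a ketone carbon whose oxygen is O7. C8 is bonded to C3, which carries one hydrogen and is joined by a double bond to C5. C5 bears a methyl group and O9, and O9 is bonded to C1, the carbon of the acyl group, which also bears a doubly bonded oxygen. In both reactions O7-C1 forms and O9-C1 breaks. C8-C3 rises to a double bond, C5-O9 rises to a double bond, O7-C8 drops to a single bond and C3-C5 drops to a single bond. The changed group is bonded directly to C1, the atom that trades O9 for O7, and its own bond to C1 stays intact. Each product is an enol ester with the acyl group on O7: C8 carries the ethyl group and O7, and C5, with its methyl group, is a ketone carbon whose oxygen is O9.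

Two barriers that lie 1.0 kcal/mol or less apart count as too close to call; either member's barrier starts from the reactant at its lowest located minimum; the numbers compared are electronic energies in the gas phase; the geometries come from B3LYP-D3(BJ)/def2-SVP for both levels.

At M06-2X/def2-TZVP the barrier is 18.7 kcal/mol for the 4-chlorophenyl member and 13.4 kcal/mol for the difluoromethyl member; the difluoromethyl member's is the lower by 5.3 kcal/mol.

At ωB97M-V/def2-TZVP one finds a barrier of 16.2 kcal/mol for the 4-chlorophenyl member and of 11.3 kcal/mol for the difluoromethyl member: the difluoromethyl member has the lower one, by 4.9 kcal/mol.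

The change from M06-2X/def2-TZVP to ωB97M-V/def2-TZVP moves the 4-chlorophenyl member's barrier by -2.5 kcal/mol and the difluoromethyl member's by -2.1 kcal/mol; taken as the difluoromethyl member's barrier less the 4-chlorophenyl member's, the gap is -5.3 kcal/mol at M06-2X/def2-TZVP and -4.9 kcal/mol at ωB97M-V/def2-TZVP, a move of 0.4 kcal/mol.

Taking the counted pairs of the class together, 311 pairs of 235 reactions, a gap moves by 0.2 kcal/mol in the median where a barrier moves by 2.3 kcal/mol (sizes alone), and by 0.4 kcal/mol or less in eight pairs of ten; where the gap is called at M06-2X/def2-TZVP, in 170 pairs, the order holds at ωB97M-V/def2-TZVP in 158, turns in none and is too close to call in 12; this pair is among those counted.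

If a further pair of this class is in question, the gap at M06-2X/def2-TZVP carries over to ωB97M-V/def2-TZVP as it is, within 0.4 kcal/mol in eight cases of ten; a single barrier is another matter: its median move, 2.3 kcal/mol, is at least twice the gap's, 0.2 kcal/mol; these numbers leave aside how near either level comes to the truth.

Here the gap moves by 0.4 kcal/mol and so lies within the 0.4 kcal/mol that eight of ten keep; and the order stands: the lower barrier is the difluoromethyl member's at M06-2X/def2-TZVP and at ωB97M-V/def2-TZVP.

How often such an estimate holds was counted on some computed cases of the class; for further cases it may hold less often.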